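`FC(F)[C:9]#[N+:7][S-:4].C[C:8](c1c(F)c(F)c(F)c(F)c1F)=[O:6]`

Start with what the drawing alone can vouch for. C9 carries a difluoromethyl group and is triply bonded to N7; N7 bears a formal plus charge and is joined to S4, which bears a formal minus charge. In the other molecule, C8 carries a methyl group and a pentafluorophenyl ring and is double bonded to O6. The step as drawn is `FC(F)[C:9]#[N+:7][S-:4].C[C:8](c1c(F)c(F)c(F)c(F)c1F)=[O:6]>>C[C@@:8]1(c2c(F)c(F)c(F)c(F)c2F)[S:4][N:7]=[C:9](C(F)F)[O:6]1`. The step drawn here, read from left to right, is a 1,3-dipolar cycloaddition of a nitrile sulfide to a carbonyl group.

Now set the two sides of the arrow against each other and trust only what they show. Two bonds form, C9-O6 and S4-C8. O6-C8 drops to a single bond. C9-N7 is triple on the left of the arrow and double on the right. In the product, C8 is bound to O6 and S4, and C9 is bound to O6 and N7. The methyl group and the ring remain on C8, and the difluoromethyl group remains on C9. Every fluorine stays where it was drawn. The product as drawn holds a five-membered ring.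

Heights and distances are for the calculation to supply, and a sceptic wants its terms stated at the outset. Unless something else is named, an energy here is an electronic energy at B3LYP-D3(BJ)/def2-SVP in the gas phase and a barrier is counted from the complex of the two partners. The bond orders are of Wiberg's kind, in the IAO basis. The path has a single stage.

Take C9 and O6, then S4 and C8: how wide are those two gaps near the start of the stretch in which the bonds change? Once 2% of the stretch of the path in which the bonds change lies behind, the electronic energy at B3LYP-D3(BJ)/def2-SVP in the gas phase has come to 5.2 kcal/mol above the complex of the two partners; C9-O6 measures 2.39 Å (bond order 0.04), S4-C8 measures 3.00 Å (0.07).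

Where does the transition state lie? The transition state is reached at 41% of the stretch of the path in which the bonds change.

And how high does it stand? The saddle point carries a barrier that comes to 13.4 kcal/mol above the complex of the two partners, in electronic energy at B3LYP-D3(BJ)/def2-SVP in the gas phase. Beside that figure stands a barrier that comes to 14.8 kcal/mol above the complex of the two partners, in electronic energy at ωB97M-V/def2-TZVP//B3LYP-D3(BJ)/def2-SVP in the gas phase.

How much of their change in bond order have C9-O6 and S4-C8 made at that saddle point? The two forming bonds have made 33% of their change in bond order at the transition state, on average: by that measure (under 40% early, over 60% late) it is early; where it lies on the way, in per cent of the stretch, is another measure.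

What remains of the two gaps, C9-O6 and S4-C8, near the close of the stretch? Once 97% of the stretch of the path in which the bonds change lies behind, the electronic energy at B3LYP-D3(BJ)/def2-SVP in the gas phase has come to 13.8 kcal/mol below the complex of the two partners; C9-O6 measures 1.38 Å (bond order 1.01), S4-C8 measures 2.12 Å (0.80). The point at 97% of that stretch is not the path's end: its energy stands 6.8 kcal/mol above the minimum at the product end of the path. The calculation gives a -20.6 kcal/mol reaction energy between the minima at the two ends of the path, in electronic energy at B3LYP-D3(BJ)/def2-SVP in the gas phase. For steps much like this one the more reliable ωB97M-V/def2-TZVP puts the reaction energy about 11 kcal/mol lower than B3LYP-D3(BJ)/def2-SVP does, which would make it about -32 kcal/mol for this step.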